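`c1coc(/[CH:1]=[CH:6]/[CH:9]=[CH2:8])c1.C=CC(=O)[CH:5]=[CH2:2]`

Let us look at what is drawn on the board. The diene is a four-carbon chain, C1, C6, C9, C8. A furan ring sits on C1, and C8 is a bare methylene end. On the other partner, C5 carries a ketone carbonyl and C2 is a methylene end. The far side of that carbonyl holds a second vinyl group, which stays intact from left to right. Here is the whole step:

`c1coc(/[CH:1]=[CH:6]/[CH:9]=[CH2:8])c1.C=CC(=O)[CH:5]=[CH2:2]>>C=CC(=O)[C@H:5]1[CH2:8][CH:9]=[CH:6][C@@H:1](c2ccco2)[CH2:2]1`

The step drawn here, read from left to right, is a Diels-Alder reaction.

Reading the drawing, C8-C5 forms and C1-C2 forms, so two new bonds close a six-membered ring. C9-C6 rises to a double bond. C8-C9, C6-C1 and C5-C2 each drop to a single bond. The reacting atoms form a ring of six atoms at the transition state, with an endo shape and an s-cis carbonyl.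

What should this cost? The forecaster reasoned that the ketone on C5 should lower the empty orbital of the vinyl ketone. It reasoned that the furan ring on C1 should raise the filled orbital of the diene. The forecaster expected both effects to bring the barrier below that of a bare diene and alkene. It argued that joining C1 to C2 would be the less favourable electronic match and would cost some energy. From this balance the forecaster inferred a figure for the barrier.

And the energy released? The forecaster reasoned that turning two pi bonds into two sigma bonds should be strongly downhill. It thought that the lost conjugation of the diene with the furan ring would trim the gain. It thought that the lost conjugation of one vinyl group with the carbonyl would trim it further. The forecaster concluded that the reaction energy should be somewhat less negative than for a bare diene and alkene.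

Now we need a common scale: energies are given in electronic energy at ωB97M-V/def2-TZVP//B3LYP-D3(BJ)/def2-SVP in the gas phase and a barrier is counted from the separated molecules, unless something else is named. On that scale the calculation finds a 16.1 kcal/mol barrier above the separated molecules, in electronic energy at ωB97M-V/def2-TZVP//B3LYP-D3(BJ)/def2-SVP in the gas phase. The blind forecast of 18.5 kcal/mol for the barrier in electronic energy above the separated molecules at ωB97M-V/def2-TZVP//B3LYP-D3(BJ)/def2-SVP in the gas phase turned out 2.4 kcal/mol too high.

We can now walk through the kinds of energy for this one saddle point. Zero-point energy is the vibrational energy that a molecule keeps even in its lowest state. Counting it gives an 18.0 kcal/mol barrier above the separated molecules, in electronic energy with zero-point energy at ωB97M-V/def2-TZVP//B3LYP-D3(BJ)/def2-SVP in the gas phase. Enthalpy is the next stop, with a 17.1 kcal/mol barrier above the separated molecules, in enthalpy at ωB97M-V/def2-TZVP//B3LYP-D3(BJ)/def2-SVP in the gas phase. Free energy comes next, and with harmonic modes we write down a 30.9 kcal/mol barrier above the separated molecules, in free energy (harmonic, 1 atm) at ωB97M-V/def2-TZVP//B3LYP-D3(BJ)/def2-SVP in the gas phase. Treating the low modes differently brings a 31.9 kcal/mol barrier above the separated molecules, in free energy (low modes after Grimme, 1 atm) at ωB97M-V/def2-TZVP//B3LYP-D3(BJ)/def2-SVP in the gas phase.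

The standard state is our final switch. Harmonic modes there give a 29.0 kcal/mol barrier above the separated molecules, in free energy (harmonic, 1 M) at ωB97M-V/def2-TZVP//B3LYP-D3(BJ)/def2-SVP in the gas phase. The Grimme treatment there gives a 30.0 kcal/mol barrier above the separated molecules, in free energy (low modes after Grimme, 1 M) at ωB97M-V/def2-TZVP//B3LYP-D3(BJ)/def2-SVP in the gas phase.

Now for where the step leads. The path ends with a -34.6 kcal/mol reaction energy between the minima at the two ends of the path, in electronic energy at ωB97M-V/def2-TZVP//B3LYP-D3(BJ)/def2-SVP in the gas phase. Our geometry method gives a -28.8 kcal/mol reaction energy between the minima at the two ends of the path, in electronic energy at B3LYP-D3(BJ)/def2-SVP in the gas phase. The separated molecules show a -41.1 kcal/mol reaction energy between the separate, relaxed molecules of the two sides, in electronic energy at ωB97M-V/def2-TZVP//B3LYP-D3(BJ)/def2-SVP in the gas phase. The blind forecast of -37.0 kcal/mol for the reaction energy in electronic energy between the separate, relaxed molecules of the two sides at ωB97M-V/def2-TZVP//B3LYP-D3(BJ)/def2-SVP in the gas phase turned out 4.1 kcal/mol too high.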